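Let us put the step on the board: `C1CC[CH:8]=[N+:2]([O-:3])C1.C[N:1]=[CH2:9]>>C[N:1]1[C@H:8]2CCCC[N:2]2[O:3][CH2:9]1`. On the left stands a six-membered ring. N2 sits in that ring, carries O3 and a formal positive charge, and is double-bonded to C8, while O3 carries the formal negative charge. C8 bears one hydrogen and a ring methylene. The second molecule, `[CH2:9]=[N:1]C`, has a methyl group on N1, and C9 is a methylene end.

As drawn, from left to right, this step is a 1,3-dipolar cycloaddition of a nitrone to an imine.

Two bonds form, C8-N1 and O3-C9, and a ring of five atoms closes through N1, C8, N2, O3 and C9. C8-N2 drops to a single bond, and N1-C9 drops to a single bond. The transition state is exo, with the methyl group as the reference group.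

How high is the climb to this saddle point? And what do we mean when we say "the barrier"? Barriers are counted from the separated molecules; unless something else is named they are given in electronic energy, in the gas phase, at ωB97M-V/def2-TZVP//B3LYP-D3(BJ)/def2-SVP. For our saddle point, the calculation gives a barrier in electronic energy above the separated molecules at ωB97M-V/def2-TZVP//B3LYP-D3(BJ)/def2-SVP in the gas phase that comes to 7.7 kcal/mol.

Now we change the kind of energy, one term at a time. Zero-point energy is the vibrational energy that a molecule keeps even in its lowest vibrational state. With that term included, we write a barrier in electronic energy with zero-point energy above the separated molecules at ωB97M-V/def2-TZVP//B3LYP-D3(BJ)/def2-SVP in the gas phase that comes to 9.8 kcal/mol. Next on the board comes a barrier in enthalpy above the separated molecules at ωB97M-V/def2-TZVP//B3LYP-D3(BJ)/def2-SVP in the gas phase that comes to 8.9 kcal/mol. Going on to free energy, we arrive at a barrier in free energy (harmonic, 1 atm) above the separated molecules at ωB97M-V/def2-TZVP//B3LYP-D3(BJ)/def2-SVP in the gas phase that comes to 22.6 kcal/mol. Treating the low modes differently gives a barrier in free energy (low modes after Grimme, 1 atm) above the separated molecules at ωB97M-V/def2-TZVP//B3LYP-D3(BJ)/def2-SVP in the gas phase that comes to 22.8 kcal/mol. Then we turn to the standard state. The harmonic treatment now gives a barrier in free energy (harmonic, 1 M) above the separated molecules at ωB97M-V/def2-TZVP//B3LYP-D3(BJ)/def2-SVP in the gas phase that comes to 20.7 kcal/mol. Beside it we write a barrier in free energy (low modes after Grimme, 1 M) above the separated molecules at ωB97M-V/def2-TZVP//B3LYP-D3(BJ)/def2-SVP in the gas phase that comes to 20.9 kcal/mol.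

What happens if we hold the structures still and change the method? Keeping the structures of the saddle point and of the minima on both sides as B3LYP-D3(BJ)/def2-SVP gave them, the barrier in electronic energy above the separated molecules in the gas phase is 4.9 kcal/mol at B3LYP-D3(BJ)/def2-SVP, 12.2 kcal/mol at B3LYP/6-31G(d), 5.1 kcal/mol at B3LYP-D3(BJ)/6-31G(d), 8.5 kcal/mol at M06-2X/def2-TZVP and 7.7 kcal/mol at ωB97M-V/def2-TZVP. We take the shifts one at a time. For the first, going from B3LYP-D3(BJ)/def2-SVP to B3LYP/6-31G(d)//B3LYP-D3(BJ)/def2-SVP, in electronic energy in the gas phase, raises the barrier, counted from the separated molecules, by 7.3 kcal/mol. For the second, going from B3LYP-D3(BJ)/def2-SVP to B3LYP-D3(BJ)/6-31G(d)//B3LYP-D3(BJ)/def2-SVP, in electronic energy in the gas phase, moves the barrier, counted from the separated molecules, by 0.2 kcal/mol, which counts as about the same. For the third, going from B3LYP-D3(BJ)/def2-SVP to M06-2X/def2-TZVP//B3LYP-D3(BJ)/def2-SVP, in electronic energy in the gas phase, raises the barrier, counted from the separated molecules, by 3.6 kcal/mol.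

Where does the step lead? It ends in `C[N:1]1[CH2:9][O:3][N:2]2CCCC[C@H:8]12`, in which the six-membered ring and the new ring share N2 and C8. The step carries a -16.7 kcal/mol reaction energy in electronic energy between the minima at the two ends of the path at B3LYP-D3(BJ)/def2-SVP in the gas phase. The step also carries a -22.2 kcal/mol reaction energy in electronic energy between the minima at the two ends of the path at ωB97M-V/def2-TZVP//B3LYP-D3(BJ)/def2-SVP in the gas phase.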